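In `CC(C)[C:9]1=[CH:6][C:2](=O)[C@H:5]1C>>CC(C)/[C:9]([CH:6]=[C:2]=O)=[CH:5]\C`, C2-C5 has to break, C2-C6 and C9-C5 have to become double bonds, and C6-C9 has to become a single bond. As drawn, from left to right, this step is an electrocyclic ring opening of a cyclobutenone to a vinylketene.

The reactant `CC(C)[C:9]1=[CH:6][C:2](=O)[C@H:5]1C` is built on a four-membered ring of carbon atoms, taken in the order C2, C5, C9, C6. C2 is the carbonyl carbon: it carries the oxygen by a double bond and is joined by single bonds to C5 and C6. C5 is a stereocentre, bearing a hydrogen and a methyl group, and it links C2 to C9 within the ring. C9 bears an isopropyl group and is double-bonded to C6, and C6 bears one hydrogen. All four bonds that change lie in the ring. The carbonyl oxygen, the methyl group and the isopropyl group stay on the atoms that carry them.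

The one bond that breaks is C2-C5, the single bond between the carbonyl carbon and the stereocentre, and its loss opens the ring. No bond forms between atoms that were unconnected: the other three changes are changes of order between neighbours. C2-C6 rises to a double bond, C9-C5 rises to a double bond, and C6-C9 drops to a single bond.

The product `C/[CH:5]=[C:9](/[CH:6]=[C:2]=O)C(C)C` is an open chain. New in it are the ketene unit, in which C2 is double-bonded to both C6 and the oxygen, and the carbon-carbon double bond C9-C5. C5 is no longer a stereocentre, and as drawn its methyl group stands trans to C6 and cis to the isopropyl group on C9.

B3LYP-D3(BJ)/def2-SVP for energies, geometries and harmonic frequencies alike, an ideal gas at 298.15 K and 1 atm; in this class one molecule passes through the saddle point, and barriers count from the reactant at its lowest located minimum. A Gibbs free energy of activation adds to the electronic barrier the changes in zero-point energy, thermal enthalpy and, times minus the temperature, entropy. In electronic energy 25.6 kcal/mol, in free energy 23.2 kcal/mol: this reaction's correction comes to -2.4 kcal/mol. By itself the entropy term is -0.6 kcal/mol: on one molecule's way to the saddle point, translation and nearly all rotation stay as they were. Four in five of 606 counted reactions of the class show a correction from -2.4 kcal/mol to -1.3 kcal/mol, median -1.8 kcal/mol; here it lies at the lower end of that range. A margin of 0.6 kcal/mol around the electronic barrier less 1.8 kcal/mol took in at least four in five of these reactions: keep it for a further reaction. Here: 25.6 kcal/mol less 1.8 kcal/mol leaves 23.8 kcal/mol, against 23.2 kcal/mol computed: 0.6 kcal/mol apart, inside the margin.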